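`[CH2:8]=[N+:6]=[N-:3].C/[CH:7]=[CH:4]/CO>>C[C@@H:7]1[CH2:8][N:6]=[N:3][C@H:4]1CO`

`[CH2:8]=[N+:6]=[N-:3].C/[CH:7]=[CH:4]/C>>C[C@H:7]1[CH2:8][N:6]=[N:3][C@@H:4]1C`

As drawn, from left to right, either reaction is a 1,3-dipolar cycloaddition of a diazo compound to an alkene.

One change between the structures: C4 carries a hydroxymethyl group in the hydroxymethyl member and a methyl group in the methyl member. That group sits directly on a reacting atom: C4 gains a new bond to N3. The rest is shared. Diazomethane is the dipole in both reactions: C8 is its methylene end, N6 the central nitrogen with the formal plus charge, N3 the terminal nitrogen with the formal minus charge. The alkene partner has a trans double bond between C7 and C4, and C7 carries a methyl group in both. Two bonds form: C8-C7 and N3-C4. No bond breaks outright. C7-C4 drops to a single bond, and C8-N6 drops to a single bond. Each product is a neutral five-membered ring of C7, C8, N6, N3 and C4, with a double bond between N6 and N3, a methyl group on C7, and the varied group on C4.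

The geometries come from B3LYP-D3(BJ)/def2-SVP for both levels; for either member a barrier is the height above the separated molecules; the barriers are told in electronic energy, in the gas phase; which barrier is the lower is said only for gaps over 1.0 kcal/mol.

The hydroxymethyl member's barrier stands at 18.7 kcal/mol and the methyl member's at 20.2 kcal/mol at M06-2X/def2-TZVP, a gap of 1.5 kcal/mol with the hydroxymethyl member as the lower.

At ωB97M-V/def2-TZVP one finds a barrier of 17.4 kcal/mol for the hydroxymethyl member and of 19.0 kcal/mol for the methyl member: the two lie 1.6 kcal/mol apart, and the hydroxymethyl member has the lower barrier.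

From M06-2X/def2-TZVP to ωB97M-V/def2-TZVP the hydroxymethyl member's barrier moves by -1.3 kcal/mol and the methyl member's by -1.2 kcal/mol; the methyl member's barrier less the hydroxymethyl member's makes a gap of +1.5 kcal/mol before the change and of +1.6 kcal/mol after, a move of 0.1 kcal/mol.

With 131 pairs of 148 reactions of this class counted, barriers move by 1.2 kcal/mol in the median, gaps by 0.3 kcal/mol, each taken without its sign; in eight of ten pairs the gap moves by 0.6 kcal/mol at most; of the 109 pairs whose gap is called at M06-2X/def2-TZVP, the order is kept at ωB97M-V/def2-TZVP by 108, turned round by none and too close to call for 1; this pair is one of those counted.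

If a further pair of this class is in question, carry the gap over from M06-2X/def2-TZVP to ωB97M-V/def2-TZVP unchanged and allow 0.6 kcal/mol, which covers eight cases of ten; against a gap's 0.3 kcal/mol, a barrier's own median move is 1.2 kcal/mol: twice as much or more; these numbers are on the change of level alone, not on how true either level is.

Here the gap moves by 0.1 kcal/mol and so lies within the 0.6 kcal/mol that eight of ten keep; and the order stands: the lower barrier is the hydroxymethyl member's at M06-2X/def2-TZVP and at ωB97M-V/def2-TZVP.

How often such an estimate holds was counted on some computed cases of the class; for further cases it may hold less often.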